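`C[O:9][CH:7](C)[O:2][N:5]=O`

Four atoms make up the ring in which the bonds change at the saddle point: C7, O2, N5 and O9. In the starting compound `C[O:9][CH:7](C)[O:2][N:5]=O`, C7 carries a methyl group, the methoxy oxygen O9 and the oxygen O2, and O2 in turn holds the nitroso nitrogen N5. The products are `C[CH:7]=[O:2]` and `C[O:9][N:5]=O`. Reading one side against the other, the nitroso group passes from one oxygen on C7 to the other oxygen on that carbon. O9-N5 forms and O2-N5 breaks. C7-O9 breaks, which releases the methoxy oxygen with its new partner. C7-O2 rises to a double bond, and this leaves the aldehyde.

The saddle point and the minima on both sides were optimised at B3LYP-D3(BJ)/def2-SVP, and the remaining levels are single points on those structures. Two questions stay open from the drawing alone. How high is the climb to a four-membered ring of this kind? And how much does the answer depend on the level at which it is asked?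

A convention is needed for the energies: unless something else is named, an energy here is an electronic energy at B3LYP-D3(BJ)/def2-SVP in the gas phase, and a barrier is counted from the minimum at the reactant end of the path. For the geometry's own level the calculation gives a barrier in electronic energy above the minimum at the reactant end of the path at B3LYP-D3(BJ)/def2-SVP in the gas phase that comes to 33.2 kcal/mol. The energy change across the step appears as a 2.6 kcal/mol reaction energy in electronic energy between the minima at the two ends of the path at B3LYP-D3(BJ)/def2-SVP in the gas phase.

The nearest relative by name comes next, for which the calculation gives a barrier in electronic energy above the minimum at the reactant end of the path at B3LYP/def2-SVP//B3LYP-D3(BJ)/def2-SVP in the gas phase that comes to 33.9 kcal/mol. As for the shift, set against B3LYP-D3(BJ)/def2-SVP, B3LYP/def2-SVP//B3LYP-D3(BJ)/def2-SVP moves the barrier, counted from the minimum at the reactant end of the path, by 0.6 kcal/mol, which counts as about the same, both in electronic energy in the gas phase. The calculation also gives a 1.4 kcal/mol reaction energy in electronic energy between the minima at the two ends of the path at B3LYP/def2-SVP//B3LYP-D3(BJ)/def2-SVP in the gas phase.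

Two further levels remain. One of them yields a barrier in electronic energy above the minimum at the reactant end of the path at M06-2X/def2-TZVP//B3LYP-D3(BJ)/def2-SVP in the gas phase that comes to 42.8 kcal/mol. In the comparison, set against B3LYP-D3(BJ)/def2-SVP, M06-2X/def2-TZVP//B3LYP-D3(BJ)/def2-SVP raises the barrier, counted from the minimum at the reactant end of the path, by 9.5 kcal/mol, both in electronic energy in the gas phase. Alongside this the calculation gives a 5.6 kcal/mol reaction energy in electronic energy between the minima at the two ends of the path at M06-2X/def2-TZVP//B3LYP-D3(BJ)/def2-SVP in the gas phase.

For the remaining level the calculation gives a barrier in electronic energy above the minimum at the reactant end of the path at ωB97M-V/def2-TZVP//B3LYP-D3(BJ)/def2-SVP in the gas phase that comes to 38.8 kcal/mol, accompanied by a 3.1 kcal/mol reaction energy in electronic energy between the minima at the two ends of the path at ωB97M-V/def2-TZVP//B3LYP-D3(BJ)/def2-SVP in the gas phase. In this comparison, set against B3LYP-D3(BJ)/def2-SVP, ωB97M-V/def2-TZVP//B3LYP-D3(BJ)/def2-SVP raises the barrier, counted from the minimum at the reactant end of the path, by 5.6 kcal/mol, both in electronic energy in the gas phase.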